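`CCC[C@@H:6]1[CH2:2][CH2:1][C:9]1=O`

A propyl group and one hydrogen sit on C6 of the reactant, next to the carbonyl carbon C9, and C1 and C2 are methylene carbons: `CCC[C@@H:6]1[CH2:2][CH2:1][C:9]1=O>>CCC[CH:6]=[CH2:2].O=[C:9]=[CH2:1]`. The step drawn here, read from left to right, is a [2+2] cycloreversion of a cyclobutanone to a ketene and an alkene. The reactant is a four-membered ring in which C6 is bonded to C2 and C9, and C1 to C2 and C9. C6 is its one stereocentre as drawn. The bonds that break, C1-C2 and C6-C9, lie on opposite sides of that ring, and each of the two products takes one of the remaining ring bonds. In the alkene, C2-C6 rises to a double bond, and C2 is the terminal carbon. In the ketene, C1-C9 rises to a double bond, and C9 then stands between C1 and the oxygen, with a double bond to each. The geometries are those optimised in the gas phase, and a solvent model enters by single-point energies on them; the level is B3LYP-D3(BJ)/def2-SVP throughout, and the kind of energy is electronic; as its zero a barrier has the reactant at its lowest located minimum. For this step the calculation gives a barrier of 50.7 kcal/mol in a conductor-like polarizable continuum model of acetonitrile and of 51.9 kcal/mol in the SMD (solvation model based on density) continuum model of acetonitrile, a shift of +1.2 kcal/mol with the change of model. Among the steps counted for the class, 53 in all, the median of the shifts is +1.1 kcal/mol, and +0.8 kcal/mol to +1.4 kcal/mol is the span of eight in ten; this step, itself counted, lies within that span. With a further step of the class in view, the barrier in the SMD model of acetonitrile is estimated as the one in the conductor-like model of acetonitrile plus 1.1 kcal/mol; the margin on that is 0.3 kcal/mol, the farthest that the span runs from its median; the margin is as wide as the shift scatters in the class and says nothing of a model's accuracy. With this step's own numbers the rule reads 50.7 kcal/mol plus 1.1 kcal/mol, or 51.8 kcal/mol, while the SMD model of acetonitrile gives 51.9 kcal/mol; the gap, 0.1 kcal/mol, lies inside the margin; the barrier in the conductor-like model of acetonitrile, left as it is, lies 1.2 kcal/mol from the value computed in the SMD model of acetonitrile.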